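A: The forecaster could see the structures, the bonds that change, the level and the medium, and it could see no number of the calculation. The step as drawn is `CC(C)C(=O)[N:2]=[S@:6](C)[CH2:8][C:4](C)=[CH2:9]>>CC(C)C(=O)[N:2]([CH2:9][C:4](C)=[CH2:8])[S:6]C`.

B: What kind of step is that?

A: As drawn, from left to right, this step is a [2,3] rearrangement of an allyl sulfilimine to an N-allyl sulfenamide.

B: Walk me through the atoms, then. Where does the acyl group sit, and what holds the allyl chain?

A: N2 carries the acyl group and is joined by a double bond to S6. S6 carries a methyl group and holds the chain at C8. C8 is bonded to C4, which bears a methyl group, and C4 is double-bonded to the terminal carbon C9. As drawn, C9-N2 forms and C8-S6 breaks. C4-C8 rises to a double bond, and C9-C4 and N2-S6 each drop to a single bond.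

B: What did the forecaster make of those groups?

A: The forecaster reasoned that the acyl group on N2 would draw off the nitrogen lone pair and weaken the sulfur-nitrogen double bond. It expected N2 to reach toward C9 as C8-S6 loosened. It reasoned that the methyl group on C4 would stabilise partial positive character on the allyl fragment.

B: And the energy of the step?

A: The forecaster judged that the driving force would be the exchange of a weak sulfur-nitrogen double bond and a carbon-sulfur bond for a strong carbon-nitrogen bond. It guessed a barrier from these points for a neutral acylated substrate.

B: That covers the height. What did it say of the shape of the saddle point?

A: The forecaster reasoned that bond breaking at sulfur would be easier than bond formation at nitrogen. It expected C8-S6 to be clearly stretched at the transition state and C9-N2 to be still long. It pictured both bonds as partly made or partly broken, so the transition state should be central.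

B: Then to the calculation. On what footing do its energies stand?

A: Energies are given in free energy (harmonic, 1 M) at ωB97M-V/def2-TZVP//B3LYP-D3(BJ)/def2-SVP in the gas phase and a barrier is counted from the reactant at its lowest located minimum, unless something else is named.

B: How high is the climb?

A: The calculation gives a 24.7 kcal/mol barrier at ωB97M-V/def2-TZVP//B3LYP-D3(BJ)/def2-SVP in the gas phase, in free energy (harmonic, 1 M), above the reactant at its lowest located minimum. The blind forecast of 20.0 kcal/mol for the barrier in free energy (harmonic, 1 M) above the reactant at its lowest located minimum at ωB97M-V/def2-TZVP//B3LYP-D3(BJ)/def2-SVP in the gas phase lies 4.7 kcal/mol under the calculated value.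

B: And the whole step?

A: That comes to a -19.3 kcal/mol reaction energy at ωB97M-V/def2-TZVP//B3LYP-D3(BJ)/def2-SVP in the gas phase, in free energy (harmonic, 1 M), between the reactant and the product, each at its lowest located minimum.

B: Now the geometry. Take the forming bond.

A: The optimised path has a C9-N2 distance of 1.47 Å at the product end of the path and a C9-N2 distance of 2.28 Å at the transition state. The forecast of 2.10 Å for C9-N2 is 0.18 Å shorter than the calculated value.

B: And the breaking bond?

A: Here the path has a C8-S6 distance of 1.87 Å at the reactant end of the path and a C8-S6 distance of 2.53 Å at the transition state. The forecast of 2.40 Å for C8-S6 is 0.13 Å shorter than the calculated value and counts as a hit.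

B: What else can the saddle point tell us about the reacting atoms?

A: Bond orders are Wiberg bond orders in the IAO basis and charges are IAO charges, at B3LYP-D3(BJ)/def2-SVP. Sulfur carries 0.86 e on S6 at the reactant end of the path and 0.52 e on S6 at the transition state. Nitrogen carries -0.70 e on N2 at the reactant end of the path and -0.56 e on N2 at the transition state.

B: How far have the bonds come?

A: The allyl chain shows C4-C8 with a bond order of 1.45 and C9-C4 with a bond order of 1.46. C9-N2 stands at 29% of its change in bond order, and C8-S6 stands at 63% of its change in bond order. The two forming and breaking bonds have made 46% of their change in bond order on average. The blind forecast that the transition state would be central holds: the saddle point is central.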